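`F[C:4]([CH:3]=[CH2:6])=[CH2:8].CNC(=O)[CH:1]=[CH2:5]>>CNC(=O)[C@@H:1]1[CH2:8][C:4](F)=[CH:3][CH2:6][CH2:5]1`

`FC(F)(F)[C:4]([CH:3]=[CH2:6])=[CH2:8].CNC(=O)[CH:1]=[CH2:5]>>CNC(=O)[C@H:1]1[CH2:8][C:4](C(F)(F)F)=[CH:3][CH2:6][CH2:5]1`

As drawn, from left to right, either reaction is a Diels-Alder reaction.

One group is the whole change: the fluoro member carries a fluorine atom on C4, and the trifluoromethyl member carries a trifluoromethyl group on that same carbon. In each member one partner is a diene, a chain of four carbons running C8, C4, C3, C6, with its double bonds drawn between C8 and C4 and between C3 and C6. The other partner is an acrylamide with a methyl group on nitrogen. Its alkene carbons are C1, which bears the methylcarbamoyl group, and C5, a bare methylene end. In both members C6-C5 forms and C8-C1 forms, two new carbon-carbon single bonds, and no bond breaks outright. Within the reacting atoms, C4-C8 drops to a single bond, C6-C3 drops to a single bond, C5-C1 drops to a single bond, and C3-C4 rises to a double bond. The changed group stands on C4, an atom that makes no new bond to a partner, right next to C8, which does. Each product is a cyclohexene with the ring C1, C8, C4, C3, C6, C5, holding the changed group on the alkene carbon C4 and the methylcarbamoyl group on C1.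

The energies in both media rest on the geometries optimised in the gas phase; two barriers that lie 1.0 kcal/mol or less apart count as too close to call; every barrier below is an electronic energy at B3LYP-D3(BJ)/def2-SVP; either member's barrier starts from the separated molecules.

The fluoro member's barrier stands at 11.9 kcal/mol and the trifluoromethyl member's at 8.1 kcal/mol in the gas phase, a gap of 3.8 kcal/mol with the trifluoromethyl member as the lower.

In a conductor-like polarizable continuum model of toluene the barrier is 12.9 kcal/mol for the fluoro member and 9.0 kcal/mol for the trifluoromethyl member; the trifluoromethyl member's is the lower by 3.9 kcal/mol.

The change from the gas phase to the conductor-like model of toluene moves the fluoro member's barrier by +1.0 kcal/mol and the trifluoromethyl member's by +0.9 kcal/mol; taken as the trifluoromethyl member's barrier less the fluoro member's, the gap is -3.8 kcal/mol in the gas phase and -3.9 kcal/mol in the conductor-like model of toluene, a move of 0.1 kcal/mol.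

With 3,493 pairs of 3,736 reactions of this class counted, 0.4 kcal/mol is the median size of a barrier's move and 0.2 kcal/mol that of a gap's; eight of ten gaps move by 0.5 kcal/mol or less; counted over the 2,041 pairs whose gap is called in the gas phase: the same order in the conductor-like model of toluene in 1,891, the other order in none, too close to call in 150; this pair is among those counted.

Where a further pair of the class comes in, the gap in the gas phase carries over to the conductor-like model of toluene as it is, within 0.5 kcal/mol in eight cases of ten; a single barrier is another matter: its median move, 0.4 kcal/mol, is at least twice the gap's, 0.2 kcal/mol; these numbers leave aside how near the continuum model comes to the truth.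

Here the gap moves by 0.1 kcal/mol, which is within the allowance of 0.5 kcal/mol; the order of the two holds, with the trifluoromethyl member the lower in the gas phase as in the conductor-like model of toluene.

How often such an estimate holds was counted on some computed cases of the class; for further cases it may hold less often.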